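`O=c1o[cH:7][c:6](C(F)(F)F)[cH:9][cH:2]1.C1CC1[C:1]#[CH:8]>>O=C1O[C@@H:7]2[C:6](C(F)(F)F)=[CH:9][C@H:2]1[CH:8]=[C:1]2C1CC1`

`O=c1o[cH:7][c:6](C(F)(F)F)[cH:9][cH:2]1.[CH:8]#[CH:1]>>O=C1O[C@@H:7]2[C:6](C(F)(F)F)=[CH:9][C@H:2]1[CH:8]=[CH:1]2`

Each of the two reactions drawn here, read from left to right, is a Diels-Alder reaction of a 2-pyrone with an alkyne.

Both the cyclopropyl member and the hydrogen member start from the same pyrone, a six-membered unsaturated lactone in which the ring oxygen and the carbonyl carbon are neighbours. The other four ring atoms, C2, C9, C6 and C7, make up the diene: C2 is bonded to the carbonyl carbon, C7 to the ring oxygen, and C6 carries a trifluoromethyl group, whereas C2, C9 and C7 each carry a hydrogen atom. The partner in each member is an alkyne with its triple bond between C8 and C1, and C8 carries a hydrogen atom. In both members two bonds form, C2-C8 and C7-C1, and no bond breaks as drawn. In the same step C9-C6 rises to a double bond, C2-C9 and C6-C7 each drop to a single bond, and C8-C1 is drawn as a double bond in the products. The one group that is changed stands on C1: a cyclopropyl ring in the cyclopropyl member, a hydrogen atom in the hydrogen member. C1 is itself one of the atoms that gains a bond, C7-C1. Each product is a bridged bicyclic lactone with C2 and C7 as bridgeheads, joined by three bridges of two atoms each: the ester unit, C9 with C6, and C8 with C1.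

One set of geometries, from B3LYP-D3(BJ)/def2-SVP, serves both kinds of energy, and the harmonic frequencies come from there too; both members' barriers are counted from the separated molecules; all barriers here come from one level, B3LYP-D3(BJ)/def2-SVP, in the gas phase; no lower barrier is named where the two lie within 1.0 kcal/mol; for the free energies every molecule counts as an ideal gas at 1 atm and 298.15 K; from two separated molecules a barrier in free energy also counts the free motion that is lost when the two move as one at the saddle point, which the electronic energy leaves out. In electronic energy the calculation gives 17.6 kcal/mol for the cyclopropyl member and 18.4 kcal/mol for the hydrogen member; with 0.8 kcal/mol between the two, the barriers are too close to call. In free energy one finds a barrier of 31.1 kcal/mol for the cyclopropyl member and of 29.3 kcal/mol for the hydrogen member; between the two lies a gap of 1.8 kcal/mol, the hydrogen member being the lower. Going from electronic energy to free energy, the barrier of the cyclopropyl member moves by +13.5 kcal/mol, that of the hydrogen member by +10.9 kcal/mol; with its sign, as the hydrogen member's barrier less the cyclopropyl member's, the gap reads +0.8 kcal/mol and then -1.8 kcal/mol: a move of 2.6 kcal/mol. Over 533 counted pairs, made of 315 reactions of this class, by size, the median move is 13.3 kcal/mol for a barrier and 0.6 kcal/mol for a gap, and eight gaps of ten move by 1.9 kcal/mol or less; the order that is called in electronic energy, in 344 pairs, stands in free energy in 265, is turned round in 4 and is too close to call in 75; the count holds this pair too. With a further pair of the class in view, the gap in electronic energy stands for the gap in free energy, give or take 1.9 kcal/mol in eight cases of ten; a single barrier is another matter: its median move, 13.3 kcal/mol, is at least twice the gap's, 0.6 kcal/mol; none of these numbers says how accurate the harmonic treatment is. With 2.6 kcal/mol, the move of this pair's gap lies beyond the 1.9 kcal/mol that eight of ten keep; and an order that cannot be called in electronic energy is called in free energy: the lower barrier is the hydrogen member's.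

How often such an estimate holds was counted on some computed cases of the class; for further cases it may hold less often.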